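Groups on the reacting atoms, as drawn: `[CH2:1]=[S+:2][O-:5].C[C:3]#[C:8]c1ncco1>>C[C:3]1=[C:8](c2ncco2)[CH2:1][S:2][O:5]1`. As drawn, from left to right, this step is a 1,3-dipolar cycloaddition of a sulfine (a thiocarbonyl oxide) to an alkyne.

The sulfine `[CH2:1]=[S+:2][O-:5]` is a three-atom chain with nothing on it beyond hydrogens. C1 is a methylene end carrying two hydrogens, S2 sits in the middle with a formal plus charge, and O5 is the other end with a formal minus charge. C1 is double-bonded to S2, and S2 is single-bonded to O5. The alkyne `C[C:3]#[C:8]c1ncco1` is internal, with a different group on each end and a hydrogen on neither. C3 bears a methyl group. C8 bears an oxazole ring, attached through the ring carbon that lies between the ring nitrogen and the ring oxygen. The bonds of that ring read the same on both sides of the arrow.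

Two bonds form: C1-C8 joins the methylene end to the alkyne carbon with the oxazole ring, and O5-C3 joins the oxygen end to the alkyne carbon with the methyl group. The drawn pairing puts the methylene end on the oxazole side and the oxygen end on the methyl side. C1-S2 drops to a single bond, and C8-C3 goes from a triple to a double bond. S2-O5 is drawn single on both sides.

The product `C[C:3]1=[C:8](c2ncco2)[CH2:1][S:2][O:5]1` has one new five-membered ring made of C1, S2, O5, C3 and C8, neutral as drawn. C3 now bears the methyl group and O5, and C8 bears the oxazole ring and C1.

Gas phase, electronic energies, barriers from the complex of the two partners; the geometries come from B3LYP-D3(BJ)/def2-SVP. +4.3 kcal/mol: by so much this step's barrier moves from B3LYP-D3(BJ)/def2-SVP, 18.2 kcal/mol, to B3LYP-D3(BJ)/def2-TZVP, 22.5 kcal/mol. Among the 42 steps of its class computed alike the median move is +4.8 kcal/mol; between +3.8 kcal/mol and +5.6 kcal/mol lie eight of ten: this step lies inside that span. For a next step of this class computed alike: add the class's median to the barrier at B3LYP-D3(BJ)/def2-SVP and allow for 1.0 kcal/mol: in eight of ten or more of these steps the sum lay that near the barrier at B3LYP-D3(BJ)/def2-TZVP. On this step itself 18.2 kcal/mol with the median added gives 23.0 kcal/mol, 0.5 kcal/mol from the 22.5 kcal/mol at B3LYP-D3(BJ)/def2-TZVP: within that allowance; with nothing added the two barriers lie 4.3 kcal/mol apart; this step is itself among the 42 steps counted.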